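`[RhH:3]<-1(<-[C-]#[O+])(<-[CH2:4]=[CH:5]1CN[S@@+](c1ccc(cc1)C)(=NC(=O)Nc1ccc(cc1)Cl)[O-])(<-[C-]#[O+])<-[P:2](C(C)C)(C(C)C)C(C)C`

The carbonyl ligands, the phosphine at P2 and the long side chain on C5, with its sulfur centre, methylphenyl ring and chlorophenyl urea, persist on both sides of the step: `[RhH:3]<-1(<-[C-]#[O+])(<-[CH2:4]=[CH:5]1CN[S@@+](c1ccc(cc1)C)(=NC(=O)Nc1ccc(cc1)Cl)[O-])(<-[C-]#[O+])<-[P:2](C(C)C)(C(C)C)C(C)C>>[Rh:3](<-[C-]#[O+])(<-[P:2](C(C)C)(C(C)C)C(C)C)(<-[C-]#[O+])[C@@H:5]([CH3:4])CN[S@@+](=NC(=O)Nc1ccc(cc1)Cl)([O-])c1ccc(C)cc1`. The step is a hydride shift from rhodium to the end carbon of a bound alkene. By the drawing, C4-H3 forms, and Rh3-H3 and Rh3-C4 break. This is a single step of the cycle, from a complex treated as formed. The ligands on Rh3 at the start include triisopropylphosphine and two carbon monoxide ligands. Rh3 also holds H3 and the side-on alkene C4-C5. Both geometries and energies stem from a neural network potential named OrbMol v2. At the start the alkene lies across the line from Rh3 to H3, so its turn is part of the climb.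

The blind forecast saw the drawing, the type of step and a note on the start, and no number. It took the metal for a crowded centre with a filled electron count, and it counted the turn of the alkene toward H3 as an added cost. It reasoned that a hydride shift onto a weakly held alkene was normally easy, that the carbonyl acceptors drew electron density from the hydride while the phosphine partly offset this, and that the large chain on C5 resisted the move toward the phosphine, and it settled on a moderate barrier. It pictured the product as a strained secondary alkyl on a metal short of electrons, perhaps helped by a weak contact from the polar tether. Weighing the new bonds against the lost ones and the lost electron count, it concluded that the step was only slightly downhill. It placed the saddle point early to central, with H3 held between Rh3 and C4, the metal-hydrogen bond stretched only a little and the forming bond still long.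

OrbMol v2 approximates ωB97M-V/def2-TZVPD, and a small network trained at this level on similar steps corrected its electronic energies. One arrangement of the ligands was computed. Gas-phase electronic energy is meant, measured from the starting form. The step requires a climb of 14.2 kcal/mol to the saddle point. The path was traced from a single initial conformer. For the barrier the guess was 13.0 kcal/mol, 1.2 kcal/mol too low. The second minimum sits 10.9 kcal/mol below the first. The forecast of -3.0 kcal/mol for end minus start was 7.9 kcal/mol too high. Zero-point energy is left out of the electronic energies, and a hydrogen moves in this step. Rh3-H3 is 1.55 Å at the outset and 1.60 Å at the top. The guess for Rh3-H3 in the transition structure, 1.67 Å, was 0.07 Å too long. At the top C4-H3 is 1.66 Å, at the finish 1.09 Å. The forecast of 1.72 Å for C4-H3 in the transition structure lay 0.06 Å too long. Rh3-C4 is 2.22 Å at the top, and Rh3-C5 is 2.12 Å at the top. At the top C5-C4 reads 1.43 Å; it is 1.39 Å at the outset and 1.53 Å at the finish. Rh3-P2 runs from 2.44 Å at the outset to 2.40 Å at the top. The angle C5-Rh3-H3 is 77° at the top, and the angle Rh3-H3-C4 measures 86° at the top.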